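`C/C(OC(C)C)=[C:3]1/[CH2:4][C:8](=O)[O:2]1`

What becomes of C4-C8 and O2-C3 in `C/C(OC(C)C)=[C:3]1/[CH2:4][C:8](=O)[O:2]1>>CC(OC(C)C)=[C:3]=[CH2:4].O=[C:8]=[O:2]`, and which bonds are new on the product side?

The step drawn here, read from left to right, is a loss of carbon dioxide from a 4-alkylidene beta-lactone to an allene.

Both of those bonds break. C4-C8 joins the methylene carbon to the carbonyl carbon, and O2-C3 joins the ring oxygen to the alkylidene carbon. They are opposite edges of the ring. Neither is replaced by a link between atoms that were apart in the reactant. The new bonds are on atoms already joined: C4-C3 rises to a double bond, and C8-O2 rises to a double bond.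

The reactant, `C/C(OC(C)C)=[C:3]1/[CH2:4][C:8](=O)[O:2]1`, is one molecule with a four-membered ring. Its ring carbon C3 carries a double bond out of the ring to a carbon bearing a methyl group and an isopropoxy group. C4 carries two hydrogens, and C8 carries a doubly bonded oxygen besides O2.

On the product side stand two molecules. One is the allene `[CH2:4]=[C:3]=C(C)OC(C)C`, whose C3 stands between C4 and the carbon with the methyl and isopropoxy groups. The other is carbon dioxide, `O=[C:8]=[O:2]`, built from C8, O2 and the carbonyl oxygen.

A reaction energy is the difference between the separate, relaxed molecules of the two sides; the energies are electronic, in the gas phase; the geometries come from B3LYP-D3(BJ)/def2-SVP and stay the same at both levels. This step's reaction energy is -4.7 kcal/mol at B3LYP/def2-SVP and -1.0 kcal/mol at B3LYP-D3(BJ)/def2-SVP, a shift of +3.7 kcal/mol. Within the class, over 60 counted steps, the shift has a median of +3.3 kcal/mol, eight of ten from +2.9 kcal/mol to +4.5 kcal/mol; among those counted, this step lies inside that span. Given a further step of the class, its reaction energy at B3LYP/def2-SVP plus 3.3 kcal/mol stands for the one at B3LYP-D3(BJ)/def2-SVP, allowing 1.2 kcal/mol, as far as that span reaches from the median; the margin tells how well the one level can stand in for the other in this class, not how accurate either is. This step by the rule: -4.7 kcal/mol plus 3.3 kcal/mol comes to -1.4 kcal/mol; the calculation at B3LYP-D3(BJ)/def2-SVP has -1.0 kcal/mol; the difference, 0.4 kcal/mol, is inside the margin.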